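Start with what sits on the reacting atoms. The three-atom partner `[CH:3]#[N+:4][NH-:6]` is as bare as it can be: C3 carries one hydrogen, N4 sits in the middle with the formal positive charge, and N6 carries one hydrogen and the formal negative charge. The alkene partner `CC(=O)N(C)[C:2](C)=[CH2:7]` is lopsided. C7 is a plain methylene end, while C2 carries a methyl group and the nitrogen of an N-methyl acetamide group. In the product `CC(=O)N(C)[C@@:2]1(C)[NH:6][N:4]=[CH:3][CH2:7]1` a ring has closed through two new bonds, C3-C7 and N6-C2. The atoms that react are arranged as a ring of five at the transition state.

From the structures alone, the forecaster reasoned that the amide nitrogen on the alkene should push electron density toward the methylene end. It thought that this polarisation should ease the approach of the carbon end of the three-atom partner. The forecaster argued that the nitrogen end would have to reach a carbon with no hydrogen left on it, and it expected this to add something to the climb. The forecaster judged that the small size of the three-atom partner should keep the climb low overall. For the reaction energy, the forecaster reasoned that two pi bonds would be traded for two sigma bonds, so that much energy should be released. It expected the lost link between amide nitrogen and alkene to take a little of that back.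

Now the energies need a convention: what follows is electronic energy at ωB97M-V/def2-TZVP on geometries from B3LYP-D3(BJ)/def2-SVP in the gas phase wherever nothing else is named, with each barrier counted from the separated molecules. For this saddle point the calculation finds a barrier in electronic energy above the separated molecules at ωB97M-V/def2-TZVP//B3LYP-D3(BJ)/def2-SVP in the gas phase that comes to 10.4 kcal/mol. On the height of that climb, the blind forecast of 12.0 kcal/mol for the barrier in electronic energy above the separated molecules at ωB97M-V/def2-TZVP//B3LYP-D3(BJ)/def2-SVP in the gas phase lies 1.6 kcal/mol over the calculated value and counts as a hit. The ring closure ends with a -68.4 kcal/mol reaction energy in electronic energy between the separate, relaxed molecules of the two sides at ωB97M-V/def2-TZVP//B3LYP-D3(BJ)/def2-SVP in the gas phase. The blind forecast of -50.0 kcal/mol for the reaction energy in electronic energy between the separate, relaxed molecules of the two sides at ωB97M-V/def2-TZVP//B3LYP-D3(BJ)/def2-SVP in the gas phase lies 18.4 kcal/mol over the calculated value.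

The same saddle point can be quoted with other figures once the method changes: with the saddle point and the minima on both sides kept as optimised at B3LYP-D3(BJ)/def2-SVP, the barrier in electronic energy above the separated molecules in the gas phase comes to 6.0 kcal/mol at B3LYP-D3(BJ)/def2-SVP, 4.9 kcal/mol at B3LYP-D3(BJ)/6-31G(d), 8.6 kcal/mol at M06-2X/6-311+G(d,p), 6.0 kcal/mol at PBE0-D3(BJ)/def2-SVP and 10.4 kcal/mol at ωB97M-V/def2-TZVP. Taking these one at a time against the method that supplied the geometry, set against B3LYP-D3(BJ)/def2-SVP, B3LYP-D3(BJ)/6-31G(d)//B3LYP-D3(BJ)/def2-SVP lowers the barrier, counted from the separated molecules, by 1.1 kcal/mol, both in electronic energy in the gas phase. Going on, set against B3LYP-D3(BJ)/def2-SVP, M06-2X/6-311+G(d,p)//B3LYP-D3(BJ)/def2-SVP raises the barrier, counted from the separated molecules, by 2.6 kcal/mol, both in electronic energy in the gas phase. Finally, set against B3LYP-D3(BJ)/def2-SVP, PBE0-D3(BJ)/def2-SVP//B3LYP-D3(BJ)/def2-SVP moves the barrier, counted from the separated molecules, by 0.0 kcal/mol, which counts as about the same, both in electronic energy in the gas phase.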